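The ring of five atoms at the transition state of `C[N-:4][N+:1]#[C:3]C(F)(F)F.C[C:2]#[CH:8]>>C[n:4]1[n:1][c:3](C(F)(F)F)[cH:8][c:2]1C` runs N4, N1, C3, C8, C2 and back to N4. Three of these atoms belong to `C[N-:4][N+:1]#[C:3]C(F)(F)F`, a nitrile imine: N4 carries the methyl group and the formal negative charge, N1 carries the formal positive charge, and C3 carries the trifluoromethyl group and is joined to N1 by a triple bond. The other two belong to `[CH:8]#[C:2]C`, where C8 is the terminal alkyne carbon with its hydrogen, C2 carries the methyl group, and a triple bond joins the two. Reading across the arrow, the two ends of the three-atom chain N4, N1, C3 each take up a new bond. C3 and C8 are unbonded in the reactants and bonded in `C[c:2]1[cH:8][c:3](C(F)(F)F)[n:1][n:4]1C`, so C3-C8 forms. N4 and C2 are likewise unbonded on the left and bonded on the right, so N4-C2 forms. Two bonds form in this step, and no drawn bond breaks. Each new bond joins an end of the chain to an end of the alkyne, so a ring closes. Which end meets which is read off the labels: the methyl groups on N4 and C2 stand on neighbouring ring atoms, and the trifluoromethyl group on C3 stands next to C8 with its hydrogen. The product is a pyrazole, a five-membered ring with N1 and N4 adjacent. The two triple bonds of the reactants, C3-N1 and C8-C2, end as bonds of that ring, and N1-N4 is drawn as a single bond on both sides of the arrow. What remains is the height of the saddle point on the way to this ring.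

Energies are electronic, at B3LYP-D3(BJ)/def2-SVP; the barrier is counted from the complex of the two partners; each number in a solvent rests on single points at the gas-phase geometries and is set against the gas phase; 0.5 kcal/mol or less counts as about the same. For this saddle point the calculation gives a barrier of 9.0 kcal/mol in the gas phase. Acetonitrile raises the barrier by 1.3 kcal/mol in the conductor-like model and raises it by 1.4 kcal/mol in SMD. Toluene raises the barrier by 0.7 kcal/mol in the conductor-like model and raises it by 0.8 kcal/mol in SMD. Acetonitrile leaves the barrier 0.6 kcal/mol above where toluene leaves it, both in the conductor-like model. The charges are IAO charges. The labelled atoms are N4, N1 and C3 of the nitrile imine and C2 and C8 of the alkyne, and at them C3-C8 and N4-C2 form, whereas N1-N4, C3-N1 and C8-C2 change their bond order. Signs aside, the labelled atoms bear 0.17 e less charge at the transition state than at the reactant end of the path. Of every 100 steps computed alike whose labelled atoms bear over 0.10 e less charge, signs aside, at the transition state, acetonitrile in the conductor-like model lowers the barrier in 31, leaves it about the same in 35 and raises it in 34: this step is one of the 34 with the higher barrier; in SMD acetonitrile raises this step's barrier.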